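Read the bonds to make and to break from the labels in `[NH:2]=[CH2:5].C1[CH2:3][CH:8]1[NH2:7]>>[H]/[N:7]=[CH:8]/C[CH2:3][CH2:5][NH2:2]`: C5-C3 and N2-H7 form, C3-C8 and N7-H7 break. The steps classed with this one are steps that start from two molecules, taken from a public data set and computed anew; they share one pattern of bonds with it: a carbon-carbon bond forms, a hydrogen-nitrogen bond forms, a carbon-carbon bond breaks, a hydrogen-nitrogen bond breaks, a carbon-nitrogen single bond becomes a double bond and a carbon-nitrogen double bond becomes a single bond. In the steps of one class the same bonds change and the same ones share an atom; the members have at most 10 non-hydrogen atoms.

What are the two molecules? One is `[CH2:5]=[NH:2]`, methanimine: a double bond joins N2 to C5, N2 carries one hydrogen, and C5 carries two. The other, `[NH2:7][CH:8]1C[CH2:3]1`, is cyclopropylamine, a three-membered carbon ring made of C3, C8 and one unlabelled methylene carbon. C3 is a ring methylene. C8 bears one hydrogen and the amino group on N7, and N7 carries two hydrogens, of which H7 is one.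

Which partner does each new bond bring in? C5, the imine carbon, gains the ring carbon C3 as a neighbour, and N2 gains H7 from the amino group. C5-N2 drops to a single bond, and C8-N7 rises to a double bond. At the saddle point the reacting atoms N2, C5, C3, C8, N7 and H7 form a ring of six atoms.

And what do you have at the end? The product is `[H]/[N:7]=[CH:8]/C[CH2:3][CH2:5][NH2:2]`, an open chain of four carbons. At one end stands an amino group, with two hydrogens on N2. At the other end stands an imine, with one hydrogen on N7 and one on C8.

In this class two molecules meet at the saddle point; its barriers here are measured from the separated molecules, at B3LYP-D3(BJ)/def2-SVP, on that level's own geometries and harmonic frequencies, each gas ideal at 1 atm, 298.15 K. Three terms lead from the electronic barrier to the free energy of activation: zero-point energy, thermal enthalpy, and minus the temperature times the entropy, each as a change. For this step the calculation gives 34.1 kcal/mol in electronic energy and 45.4 kcal/mol in free energy: its correction is +11.3 kcal/mol. At the saddle point the two partners travel and tumble as one body; the free motion that is lost shows in the entropy term, +12.4 kcal/mol by itself. 91 steps of the class are counted: their median correction is +10.5 kcal/mol, and four of five run from +8.4 kcal/mol to +11.7 kcal/mol; this step's correction lies inside that range. To estimate a further step of this class, add 10.5 kcal/mol to its electronic barrier and expect to be within 2.1 kcal/mol, as for at least four in five counted steps. The rule's answer for this step is 44.6 kcal/mol, the calculated barrier 45.4 kcal/mol; they part by 0.8 kcal/mol: inside the margin. With the geometries unchanged, a better level, ωB97M-V/def2-TZVP, gives this step an electronic barrier of 46.0 kcal/mol.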